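The question: for `C/[C:9](C(=O)C(F)(F)F)=[S+:4]\[O-:1].FC(F)(F)[C:5]#[CH:2]>>C[C@@:9]1(C(=O)C(F)(F)F)[S:4][O:1][CH:2]=[C:5]1C(F)(F)F`, how high is the barrier at each level of theory on one set of optimised structures, and how far does each number lie from the one at the level of the geometries?

On C9 sit a methyl group and a carbonyl group that carries a trifluoromethyl group; C9 is doubly bonded to S4, which bears a formal positive charge and carries O1 with a formal negative charge. On the alkyne, C5 carries a trifluoromethyl group and C2 a hydrogen. C9-C5 and O1-C2 are the two new bonds, and the product has a ring of five atoms: C9, S4, O1, C2 and C5. C9-S4 drops to a single bond, and C5-C2 is a double bond in the product. As drawn, from left to right, this step is a 1,3-dipolar cycloaddition of a sulfine (a thiocarbonyl oxide) to an alkyne. This sulfine has two forms, and this step starts from the one with the larger group on carbon across from the oxygen; its barrier and reaction energy count from that form alone.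

The saddle point and the minima on both sides were optimised at B3LYP-D3(BJ)/def2-SVP in the gas phase, and every other level is a single point on those geometries. At the saddle point the reacting atoms form a ring of five atoms, and the shape is s-cis: the non-reacting carbonyl group on C9 has its oxygen on the same side of its bond to C9 as the double bond C9-S4.

What barrier does each level give? Unless something else is named, barriers are counted from the separated molecules and given in electronic energy, in the gas phase, at B3LYP-D3(BJ)/def2-SVP. The starting figure is a barrier of 11.7 kcal/mol at B3LYP-D3(BJ)/def2-SVP in the gas phase, in electronic energy, above the separated molecules. Taking the levels one functional after another, the step next has a barrier of 21.6 kcal/mol at B3LYP-D3(BJ)/def2-TZVP//B3LYP-D3(BJ)/def2-SVP in the gas phase, in electronic energy, above the separated molecules. Then comes a barrier of 16.7 kcal/mol at ωB97X-D/def2-SVP//B3LYP-D3(BJ)/def2-SVP in the gas phase, in electronic energy, above the separated molecules. The calculation continues with a barrier of 26.5 kcal/mol at ωB97X-D/def2-TZVP//B3LYP-D3(BJ)/def2-SVP in the gas phase, in electronic energy, above the separated molecules. The remaining level yields a barrier of 16.8 kcal/mol at M06-2X/6-311+G(d,p)//B3LYP-D3(BJ)/def2-SVP in the gas phase, in electronic energy, above the separated molecules.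

Now the reaction energies, in the same order. The step starts from a -66.5 kcal/mol reaction energy at B3LYP-D3(BJ)/def2-SVP in the gas phase, in electronic energy, between the separate, relaxed molecules of the two sides. Next stands a -47.5 kcal/mol reaction energy at B3LYP-D3(BJ)/def2-TZVP//B3LYP-D3(BJ)/def2-SVP in the gas phase, in electronic energy, between the separate, relaxed molecules of the two sides. Then comes a -71.6 kcal/mol reaction energy at ωB97X-D/def2-SVP//B3LYP-D3(BJ)/def2-SVP in the gas phase, in electronic energy, between the separate, relaxed molecules of the two sides. The step also has a -52.6 kcal/mol reaction energy at ωB97X-D/def2-TZVP//B3LYP-D3(BJ)/def2-SVP in the gas phase, in electronic energy, between the separate, relaxed molecules of the two sides. The remaining level yields a -66.5 kcal/mol reaction energy at M06-2X/6-311+G(d,p)//B3LYP-D3(BJ)/def2-SVP in the gas phase, in electronic energy, between the separate, relaxed molecules of the two sides.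

How far does each barrier lie from the one at the level of the geometries? Taken in the same order, with B3LYP-D3(BJ)/def2-SVP as the reference, B3LYP-D3(BJ)/def2-TZVP//B3LYP-D3(BJ)/def2-SVP gives a barrier, counted from the separated molecules, that is 9.9 kcal/mol higher, in electronic energy in the gas phase. Next, with B3LYP-D3(BJ)/def2-SVP as the reference, ωB97X-D/def2-SVP//B3LYP-D3(BJ)/def2-SVP gives a barrier, counted from the separated molecules, that is 5.0 kcal/mol higher, in electronic energy in the gas phase. Then, with B3LYP-D3(BJ)/def2-SVP as the reference, ωB97X-D/def2-TZVP//B3LYP-D3(BJ)/def2-SVP gives a barrier, counted from the separated molecules, that is 14.8 kcal/mol higher, in electronic energy in the gas phase. Finally, with B3LYP-D3(BJ)/def2-SVP as the reference, M06-2X/6-311+G(d,p)//B3LYP-D3(BJ)/def2-SVP gives a barrier, counted from the separated molecules, that is 5.1 kcal/mol higher, in electronic energy in the gas phase.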